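Which bonds have to be made and broken in `N/[CH:2]=[C:3](\O)[CH:9]=[O:4]>>N[CH:2]1[O:4][CH:9]=[C:3]1O`, and what does the barrier of this step come to in two kinds of calculation?

This step is classed by the bonds that change in it: a carbon-oxygen bond forms, a carbon-carbon single bond becomes a double bond, a carbon-carbon double bond becomes a single bond and a carbon-oxygen double bond becomes a single bond; the other members are steps that start from one molecule, taken from a public data set and computed anew, that share this pattern. For the class it counts which bonds change and which of them share an atom, nothing else in the molecule; no member has more than 9 non-hydrogen atoms.

The one bond to make is C2-O4, between the carbon at one end of the chain and the oxygen at the other end. No bond breaks outright: C3-C2 drops to a single bond, C3-C9 rises to a double bond and C9-O4 drops to a single bond. The reactant is an open chain of three carbons that ends in an aldehyde group. C2 carries the amino group and one hydrogen. C3 carries the hydroxyl group and is joined to C9, the aldehyde carbon, which has one hydrogen and its double bond to O4. At the saddle point C2, C3, C9 and O4 form a ring of four atoms.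

What is new in the product is a four-membered ring with O4 as its oxygen, lying between C2 and C9. C2 is now a saturated ring carbon bearing the amino group and its hydrogen, and the hydroxyl group stands on the ring's double bond.

Counted from the minimum at the reactant end of the path: electronic energies, gas phase, geometries from B3LYP-D3(BJ)/def2-SVP throughout. This step's barrier is 43.5 kcal/mol at B3LYP-D3(BJ)/def2-SVP and 40.7 kcal/mol at ωB97M-V/def2-TZVP: it moves by -2.8 kcal/mol. The class's own record, 123 steps computed alike: a median move of -2.1 kcal/mol, eight of ten from -4.3 kcal/mol to -0.6 kcal/mol: this step lies inside that span. A median move of -2.1 kcal/mol is less than the scatter around it: the allowance counts for more than the median; what carries over to a next step computed alike is the barrier at B3LYP-D3(BJ)/def2-SVP plus the class's median, with an allowance of 2.2 kcal/mol, as an estimate of the barrier at ωB97M-V/def2-TZVP: the sum lay that near in eight of ten or more of the steps counted. This step's own two misses: 2.8 kcal/mol with nothing added, 0.7 kcal/mol with the median added (41.4 kcal/mol against 40.7 kcal/mol); the second is within the allowance. The 123 steps counted include this step.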